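`O=[C:9]=[CH:5]F.FC[CH:8]=[O:3]>>O=[C:9]1[C@H:5](F)[C@H:8](CF)[O:3]1`

`C[CH:5]=[C:9]=O.FC[CH:8]=[O:3]>>C[C@H:5]1[C:9](=O)[O:3][C@H:8]1CF`

The two reactions drawn here belong to one class: read from left to right, each is a [2+2] cycloaddition of a ketene with a carbonyl compound to a beta-lactone.

Same in both: the aldehyde, fluoroacetaldehyde, with carbonyl carbon C8, carbonyl oxygen O3 and a fluoromethyl group on C8. Same too is the ketene core: C5 is double-bonded to C9, and C9 is double-bonded to an outer oxygen that stands outside the labelled reacting atoms. Two bonds form in each reaction: C5-C8 and C9-O3. C5-C9 drops to a single bond, and C8-O3 drops to a single bond; as drawn, no bond breaks. The one group that differs is the one on C5: a fluorine atom in the fluoro member, a methyl group in the methyl member. It sits directly on a reacting atom. C5 is one end of the new bond C5-C8. Each product is a beta-lactone with a four-membered ring. Its ring atoms run C9, C5, C8, O3, with the varied group still on C5, the fluoromethyl group on C8 and the outer oxygen on C9 as a carbonyl.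

Gaps of 1.0 kcal/mol or less are left uncalled; the zero of both barriers is the separated molecules; the kind of energy and the level stay the same throughout: electronic energy, at B3LYP-D3(BJ)/def2-SVP; the geometries come from the gas phase for both media. In the gas phase one finds a barrier of 8.7 kcal/mol for the fluoro member and of 18.7 kcal/mol for the methyl member: the fluoro member has the lower one, by 10.0 kcal/mol. In a conductor-like polarizable continuum model of toluene the calculation gives 9.4 kcal/mol for the fluoro member and 19.1 kcal/mol for the methyl member, a gap of 9.7 kcal/mol with the fluoro member as the lower. Going from the gas phase to the conductor-like model of toluene, the barrier of the fluoro member moves by +0.7 kcal/mol, that of the methyl member by +0.4 kcal/mol; with its sign, as the methyl member's barrier less the fluoro member's, the gap reads +10.0 kcal/mol and then +9.7 kcal/mol: a move of 0.3 kcal/mol. Among 458 counted pairs that 356 reactions of the class form, a single barrier moves by a median of 0.5 kcal/mol, the gap of a pair by a median of 0.3 kcal/mol, signs left aside; eight of ten gaps keep within 0.7 kcal/mol; 335 of the pairs have a gap that is called in the gas phase: in the conductor-like model of toluene the order is kept in 318 of these, turned round in none and too close to call in 17; this pair is one of those counted. Turning to a further pair of the class, what the gap is in the gas phase serves as the estimate in the conductor-like model of toluene, and 0.7 kcal/mol is what eight of ten keep within; the barriers themselves move somewhat further: 0.5 kcal/mol in the median against 0.3 kcal/mol, less than twice as far; these numbers leave aside how near the continuum model comes to the truth. Here the gap moves by 0.3 kcal/mol and so lies within the 0.7 kcal/mol that eight of ten keep; the order of the two holds, with the fluoro member the lower in the gas phase as in the conductor-like model of toluene.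

How often such an estimate holds was counted on some computed cases of the class; for further cases it may hold less often.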